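Look at what is drawn before you think about any energy. One partner is `[CH:5]#[N+:1][NH-:3]`. C5 carries one hydrogen and a triple bond to N1, N1 carries a formal positive charge, and N3 carries one hydrogen and a formal negative charge. The other partner is `C/[CH:6]=[CH:7]/OC(F)(F)F`. Its double bond joins C6, which bears the methyl group, to C7, which bears the trifluoromethoxy group.

So what can these two do? You have two ends on one molecule and two ends on the other, which means two possible pairings. One path is drawn as `[CH:5]#[N+:1][NH-:3].C/[CH:6]=[CH:7]/OC(F)(F)F>>C[C@H:6]1[CH:5]=[N:1][NH:3][C@@H:7]1OC(F)(F)F`: C5-C6 forms, N3-C7 forms, and you arrive at `C[C@H:6]1[CH:5]=[N:1][NH:3][C@@H:7]1OC(F)(F)F`, with C7 and its trifluoromethoxy group bonded to N3. The other path is drawn as `[CH:5]#[N+:1][NH-:3].C/[CH:6]=[CH:7]/OC(F)(F)F>>C[C@@H:6]1[NH:3][N:1]=[CH:5][C@H:7]1OC(F)(F)F`: C5-C7 forms, N3-C6 forms, and you arrive at `C[C@@H:6]1[NH:3][N:1]=[CH:5][C@H:7]1OC(F)(F)F`, with C7 and its trifluoromethoxy group bonded to C5. Each product is a five-membered ring. In both, C5-N1 drops to a double bond and the alkene bond between C6 and C7 drops to a single bond.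

Which pairing would you bet on from the structures alone? The forecaster reasoned that C5 would be the electrophilic end and N3 the nucleophilic end. It reasoned that the oxygen would push electron density toward C6 at the far end of the double bond. The forecaster expected that C5 would pair with C6 and that the oxygen would support the positive charge developing at C7 as N3 approached. The forecaster argued that the reverse pairing would put C5 on the less nucleophilic carbon and that the methyl group would support charge at C6 only weakly. The forecaster judged that the trifluoromethoxy-bearing carbon at nitrogen path would have the lower barrier.

Energies are given in electronic energy at ωB97M-V/def2-TZVP//B3LYP-D3(BJ)/def2-SVP in the gas phase and a barrier is counted from the separated molecules, unless something else is named. The blind forecast that the trifluoromethoxy-bearing carbon at nitrogen path would have the lower barrier does not hold: the barrier in electronic energy above the separated molecules at ωB97M-V/def2-TZVP//B3LYP-D3(BJ)/def2-SVP in the gas phase on the trifluoromethoxy-bearing carbon at nitrogen path, 10.8 kcal/mol, and that on the trifluoromethoxy-bearing carbon at carbon path, 10.7 kcal/mol, are about the same.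

How far apart are those two barriers? The barrier in electronic energy above the separated molecules at ωB97M-V/def2-TZVP//B3LYP-D3(BJ)/def2-SVP in the gas phase of the trifluoromethoxy-bearing carbon at carbon path and that of the trifluoromethoxy-bearing carbon at nitrogen path lie 0.1 kcal/mol apart, which counts as about the same. The trifluoromethoxy-bearing carbon at carbon path and the trifluoromethoxy-bearing carbon at nitrogen path lie too close to name a winner.

Now you can ask what the two saddle points look like. By bond order is meant the Wiberg bond order in the IAO basis, at B3LYP-D3(BJ)/def2-SVP. Start with the trifluoromethoxy-bearing carbon at nitrogen path and its new bonds, C5-C6 and N3-C7. Here C5-C6 has covered 29% of the way to its product bond order at the transition state of the trifluoromethoxy-bearing carbon at nitrogen path, and N3-C7 has covered 19% of the way to its product bond order. The two forming bonds have made 24% of their change in bond order on average.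

Then take the trifluoromethoxy-bearing carbon at carbon path and its new bonds, C5-C7 and N3-C6. Here C5-C7 has covered 29% of the way to its product bond order at the transition state of the trifluoromethoxy-bearing carbon at carbon path, and N3-C6 has covered 25% of the way to its product bond order. C5-C7 and N3-C6 are about equally far along at the transition state of the trifluoromethoxy-bearing carbon at carbon path. The two forming bonds have made 27% of their change in bond order on average at the transition state of the trifluoromethoxy-bearing carbon at carbon path.

Set side by side, what do these shares give you? The mean share of their change in bond order that the two forming bonds have made at the transition state of the trifluoromethoxy-bearing carbon at nitrogen path, 24%, and that at the transition state of the trifluoromethoxy-bearing carbon at carbon path, 27%, are about the same. The transition state is early in both paths.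

And what of the balance between the two forming bonds? The synchronicity at the transition state of the trifluoromethoxy-bearing carbon at carbon path, 0.93, is larger than that at the transition state of the trifluoromethoxy-bearing carbon at nitrogen path, 0.80.

Where do the two paths end up? The reaction energy in electronic energy between the separate, relaxed molecules of the two sides at ωB97M-V/def2-TZVP//B3LYP-D3(BJ)/def2-SVP in the gas phase on the trifluoromethoxy-bearing carbon at carbon path, -67.5 kcal/mol, is higher than that on the trifluoromethoxy-bearing carbon at nitrogen path, -72.7 kcal/mol.

One further comparison returns to the barriers: the barrier in electronic energy above the separated molecules at B3LYP-D3(BJ)/def2-SVP in the gas phase on the trifluoromethoxy-bearing carbon at nitrogen path, 6.9 kcal/mol, and that on the trifluoromethoxy-bearing carbon at carbon path, 6.9 kcal/mol, are about the same.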